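The question asks which bonds change in this step, between which named atoms, and how high its computed barrier is. The reactant `CC[C:9](CC)([CH2:3]C(=O)C(F)(F)F)[S@@:5](C)=[O:8]` has two ethyl groups on C9, along with S5 and C3; S5 bears a methyl group and O8, and C3 is a methylene carbon, with H3 as one of its two hydrogens, joined to a carbonyl carbon that carries a trifluoromethyl group. The products are `CC[C:9](CC)=[CH:3]C(=O)C(F)(F)F` and `C[S:5][OH:8]`. As drawn, from left to right, this step is a sulfoxide syn elimination. Two bonds break and one forms. H3 passes from C3 to O8: H3-C3 breaks and H3-O8 forms. C9-S5 breaks as well, which parts the sulfur-bearing fragment from the carbon skeleton. C3-C9, a single bond in the reactant, rises to a double bond in the ketone product. There C3 has one hydrogen, C9 has no bond to sulfur, and the new carbon-carbon double bond stands directly next to the carbonyl group. The sulfur and oxygen atoms are drawn with a double bond between them in the reactant and a single bond in the other product, where S5 is bonded to the methyl carbon and O8, and O8 bears the former H3. S5 is drawn as a stereocentre in the reactant and as none in that product. Every barrier is taken from the reactant at its lowest located minimum; every barrier here is an electronic energy at B3LYP-D3(BJ)/def2-SVP; the structures are the gas-phase ones throughout, and a solvent model is laid on them in single-point calculations. From the gas phase to a conductor-like polarizable continuum model of acetonitrile this step's barrier goes from 15.6 kcal/mol to 17.5 kcal/mol: the change of medium shifts the barrier by +1.9 kcal/mol. With 106 steps of this class counted, eight of ten shifts lie from +0.8 kcal/mol to +3.0 kcal/mol, around a median of +2.0 kcal/mol; this step, itself counted, lies within that span. With a further step of the class in view, the barrier in the conductor-like model of acetonitrile is estimated as the one in the gas phase plus 2.0 kcal/mol; the margin on that is 1.2 kcal/mol, the span's greatest distance from the median; what the margin covers is the shift's spread among the counted steps, not a model's error; with 1.2 kcal/mol of margin on 2.0 kcal/mol, eight cases of ten share the sign of the shift, while its size runs from +0.8 kcal/mol to +3.0 kcal/mol. Carried out on this step, the rule gives 15.6 kcal/mol plus 2.0 kcal/mol, that is 17.6 kcal/mol; in the conductor-like model of acetonitrile the calculation finds 17.5 kcal/mol; the two lie 0.1 kcal/mol apart, inside the margin; with nothing added the gap would be 1.9 kcal/mol. B3LYP-D3(BJ)/def2-SVP puts this step's gas-phase barrier too low: on the same geometries ωB97M-V/def2-TZVP gives 23.8 kcal/mol.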